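Does the hydroxyl hydrogen reach nitrogen while the new carbon-oxygen bond is still open, or do the two bonds grow as one? The step in question is drawn as `CC(C)CN=[C:3]=[N:1]C.[O:7]=[CH:8][OH:4]>>CC(C)C/N=[C:3](/[NH:1]C)[O:7][CH:8]=[O:4]`. The step drawn here, read from left to right, is an addition of a carboxylic acid to a carbodiimide over a ring of six, giving the O-acylisourea. In this case, partner A is `C[N:1]=[C:3]=NCC(C)C`, which bears N1 and C3, and partner B is `[O:7]=[CH:8][OH:4]`, which bears O4, H4, O7 and C8.

The drawing settles the bookkeeping. In partner A, C3 is the central carbon of the carbodiimide, with a double bond to each of its two nitrogens; N1 carries a methyl group, and the other nitrogen carries an isobutyl group. In partner B, C8 bears one hydrogen, the doubly bound O7 and the hydroxyl oxygen O4, which holds H4. Two bonds form, N1-H4 and C3-O7, and one breaks, O4-H4. Across the arrow the drawing also changes three other bonds: N1-C3 drops to a single bond, O7-C8 drops to a single bond, and C8-O4 rises to a double bond. The hydrogen passes to N1, and O7, the oxygen that carries no hydrogen, goes to C3.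

Three questions stay open. How long are the three bonds at the saddle point? How far has each travelled? And which partner supplies electrons on the way there?

By bond order is meant the Wiberg bond order in the IAO basis, by charge the IAO charge, at B3LYP-D3(BJ)/def2-SVP. The optimised saddle point has N1-H4 at 1.13 Å and C3-O7 at 2.15 Å and O4-H4 at 1.41 Å at the transition state. For scale, the path has O4-H4 at 1.01 Å at the reactant end of the path and C3-O7 at 1.42 Å at the product end of the path. In terms of bond order, O4-H4 has covered 66% of the way to its product bond order at the transition state, and N1-H4 has covered 65% of the way to its product bond order. Along the path O4-H4 and N1-H4 change together. The new carbon-oxygen bond is the remaining case: C3-O7 has covered 22% of the way to its product bond order at the transition state. That settles the opening question: along the path C3-O7 lags behind O4-H4, and along the path N1-H4 changes before C3-O7. On average the three forming and breaking bonds stand at 51% of their change in bond order at the transition state, and this is a central transition state. As for the course of the path, the path has a single stage.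

Which partner supplies the electrons? Partner A has given up 0.28 e of charge at the transition state, and partner B has taken up 0.28 e of charge at the transition state.

Reaching this arrangement also has a price in deformation. The level is ωB97M-V/def2-TZVP//B3LYP-D3(BJ)/def2-SVP in the gas phase, the energies are given in electronic energy and a barrier is counted from the separated molecules, unless something else is named. What does it cost to bend each partner into shape? The electronic distortion energy of partner A at B3LYP-D3(BJ)/def2-SVP in the gas phase, 15.6 kcal/mol, is smaller than that of partner B, 48.1 kcal/mol. Against these costs stands an electronic interaction energy of -64.2 kcal/mol between the two distorted partners at the transition state at B3LYP-D3(BJ)/def2-SVP in the gas phase.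

How high is the climb from the separated molecules? In the calculation, one set of structures, the saddle point and the minima on both sides as optimised at B3LYP-D3(BJ)/def2-SVP, gives a barrier in electronic energy above the separated molecules in the gas phase of 4.2 kcal/mol at M06-2X/6-31G(d), 2.3 kcal/mol at ωB97X-D/def2-SVP and 6.0 kcal/mol at ωB97M-V/def2-TZVP. Where does the step end? Its end comes with a reaction energy of -17.9 kcal/mol in electronic energy between the separate, relaxed molecules of the two sides at ωB97M-V/def2-TZVP//B3LYP-D3(BJ)/def2-SVP in the gas phase.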